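Two bonds have to break in `COC(=O)c1ccc([C:6]2=[C:8](Cl)[C:2](=[O:5])[C:9](=[O:1])[O:4]2)cc1>>COC(=O)c1ccc([C:6]([C:8](Cl)=[C:2]=[O:5])=[O:4])cc1.[C-:9]#[O+:1]`: O4-C9 and C9-C2. As drawn, no bond forms.

As drawn, from left to right, this step is a loss of carbon monoxide from a furan-2,3-dione to an alpha-oxoketene.

What do the structures demand of the atoms that stay? The five-membered ring of the reactant holds O4, C6, C8, C2 and C9. C9 carries O1 and departs with it, and the ring opens. On the chain that remains, O4-C6 rises to a double bond, C2-C8 rises to a double bond, and C8-C6 drops to a single bond; in the departing carbon monoxide, C9-O1 rises to a triple bond. The two species that leave the saddle point are `COC(=O)c1ccc(C(=O)C(Cl)=C=O)cc1` and `[C-]#[O+]`.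

How high is the pass between these two sides, and how far does its number differ from level to level? The saddle point and the minima on both sides were optimised at B3LYP-D3(BJ)/def2-SVP, and each further level here is a single point on those geometries. Unless something else is named, an energy here is an electronic energy at B3LYP-D3(BJ)/def2-SVP in the gas phase, and a barrier is counted from the reactant at its lowest located minimum. The calculation arrives at a 35.1 kcal/mol barrier in electronic energy above the reactant at its lowest located minimum at B3LYP-D3(BJ)/def2-SVP in the gas phase.

What do the single points give for this same saddle point? The first of them yields a 34.4 kcal/mol barrier in electronic energy above the reactant at its lowest located minimum at B3LYP/6-31G(d)//B3LYP-D3(BJ)/def2-SVP in the gas phase. With the basis set changed, there stands a 35.7 kcal/mol barrier in electronic energy above the reactant at its lowest located minimum at B3LYP/def2-SVP//B3LYP-D3(BJ)/def2-SVP in the gas phase. The next name in the series brings a 42.1 kcal/mol barrier in electronic energy above the reactant at its lowest located minimum at PBE0-D3(BJ)/def2-SVP//B3LYP-D3(BJ)/def2-SVP in the gas phase. Its partner with another basis set shows a 39.4 kcal/mol barrier in electronic energy above the reactant at its lowest located minimum at PBE0-D3(BJ)/def2-TZVP//B3LYP-D3(BJ)/def2-SVP in the gas phase.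

What separates the two ends of the step once the products have parted? The step as drawn carries a 28.9 kcal/mol reaction energy in electronic energy between the separate, relaxed molecules of the two sides at B3LYP-D3(BJ)/def2-SVP in the gas phase. The first pair of single points gives a 25.8 kcal/mol reaction energy in electronic energy between the separate, relaxed molecules of the two sides at B3LYP/6-31G(d)//B3LYP-D3(BJ)/def2-SVP in the gas phase and a 25.8 kcal/mol reaction energy in electronic energy between the separate, relaxed molecules of the two sides at B3LYP/def2-SVP//B3LYP-D3(BJ)/def2-SVP in the gas phase. The second pair gives a 37.0 kcal/mol reaction energy in electronic energy between the separate, relaxed molecules of the two sides at PBE0-D3(BJ)/def2-SVP//B3LYP-D3(BJ)/def2-SVP in the gas phase and a 32.1 kcal/mol reaction energy in electronic energy between the separate, relaxed molecules of the two sides at PBE0-D3(BJ)/def2-TZVP//B3LYP-D3(BJ)/def2-SVP in the gas phase.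

How far does each single point stand from the level of the geometry, taking the barriers in the same order? For the first case, in electronic energy in the gas phase, the change from B3LYP-D3(BJ)/def2-SVP to B3LYP/6-31G(d)//B3LYP-D3(BJ)/def2-SVP moves the barrier, counted from the reactant at its lowest located minimum, by 0.7 kcal/mol, which counts as about the same. For the second, in electronic energy in the gas phase, the change from B3LYP-D3(BJ)/def2-SVP to B3LYP/def2-SVP//B3LYP-D3(BJ)/def2-SVP moves the barrier, counted from the reactant at its lowest located minimum, by 0.6 kcal/mol, which counts as about the same. Turning to the other pair, in electronic energy in the gas phase, the change from B3LYP-D3(BJ)/def2-SVP to PBE0-D3(BJ)/def2-SVP//B3LYP-D3(BJ)/def2-SVP raises the barrier, counted from the reactant at its lowest located minimum, by 7.0 kcal/mol. And for the remaining level, in electronic energy in the gas phase, the change from B3LYP-D3(BJ)/def2-SVP to PBE0-D3(BJ)/def2-TZVP//B3LYP-D3(BJ)/def2-SVP raises the barrier, counted from the reactant at its lowest located minimum, by 4.3 kcal/mol. Outside that comparison, ωB97M-V/def2-TZVP, which benchmarks usually find more accurate, gives this step a barrier of 32.7 kcal/mol and a reaction energy of +20.2 kcal/mol on the same geometries.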